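`C=C[C:4]#[N+:7][O-:3].O=[N+]([O-])/[CH:5]=[CH:9]/C(F)(F)F`

Two bonds have to be made: C4-C9 forms and O3-C5 forms. Nothing in the drawing has to be cut outright. The partners are `C=C[C:4]#[N+:7][O-:3]` and `O=[N+]([O-])/[CH:5]=[CH:9]/C(F)(F)F`. In the first, C4 carries a vinyl group and is joined to N7, which bears the oxide O3. In the second, C5 carries the nitro group and C9 the trifluoromethyl group. As drawn, C4-N7 drops to a double bond and C9-C5 drops to a single bond. The product is `C=C[C:4]1=[N:7][O:3][C@H:5]([N+](=O)[O-])[C@H:9]1C(F)(F)F`, in which O3 is joined to the carbon with the nitro group and C4 to the carbon with the trifluoromethyl group. At the saddle point the reacting atoms C4, N7, O3, C5 and C9 form a ring of five atoms.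

What has to be known before any height is quoted? A barrier is a number at some level, counted from some zero. For what comes next, the level is B3LYP-D3(BJ)/def2-SVP in the gas phase and the energies are given in electronic energy, unless something else is named; a barrier is counted from the separated molecules. The saddle point and the minima on both sides were optimised at that level, and every other level named below is a single point on those structures.

How high is the step at the geometry's own level? The calculation finds a barrier in electronic energy above the separated molecules at B3LYP-D3(BJ)/def2-SVP in the gas phase that comes to 4.6 kcal/mol. And where does the product lie? The answer is a -45.7 kcal/mol reaction energy in electronic energy between the separate, relaxed molecules of the two sides at B3LYP-D3(BJ)/def2-SVP in the gas phase.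

How far can such a number be trusted to stay put when the level is changed? Take the related level without the added term and with another basis set. There the single points yield a barrier in electronic energy above the separated molecules at B3LYP/6-31G(d)//B3LYP-D3(BJ)/def2-SVP in the gas phase that comes to 10.9 kcal/mol. Set against the starting value, going from B3LYP-D3(BJ)/def2-SVP to B3LYP/6-31G(d)//B3LYP-D3(BJ)/def2-SVP, in electronic energy in the gas phase, raises the barrier, counted from the separated molecules, by 6.3 kcal/mol. The product side comes out as a -40.9 kcal/mol reaction energy in electronic energy between the separate, relaxed molecules of the two sides at B3LYP/6-31G(d)//B3LYP-D3(BJ)/def2-SVP in the gas phase.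

What does the remaining level say? For the product side it returns a -51.8 kcal/mol reaction energy in electronic energy between the separate, relaxed molecules of the two sides at PBE0-D3(BJ)/def2-SVP//B3LYP-D3(BJ)/def2-SVP in the gas phase. For the height of the step it returns a barrier in electronic energy above the separated molecules at PBE0-D3(BJ)/def2-SVP//B3LYP-D3(BJ)/def2-SVP in the gas phase that comes to 4.6 kcal/mol. As for the difference, going from B3LYP-D3(BJ)/def2-SVP to PBE0-D3(BJ)/def2-SVP//B3LYP-D3(BJ)/def2-SVP, in electronic energy in the gas phase, moves the barrier, counted from the separated molecules, by 0.0 kcal/mol, which counts as about the same.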